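Two bonds have to be made and two broken in `C[C:7](O)=[O:6].C=C[CH:3]([NH2:5])[CH3:1]>>[H]/[N:5]=[CH:3]/C=C.C[C:7](O)([OH:6])[CH3:1]`. C7-C1 and O6-H5 form; C1-C3 and H5-N5 break. Reading the drawing, the methyl carbon C1 leaves C3 of the amine and ends up on C7, the carbonyl carbon of the acid, while H5 passes from N5 to O6. C3-N5 rises to a double bond, and C7-O6 drops to a single bond. The vinyl group stays on C3 throughout, and C7 ends up carrying two methyl groups and two hydroxyl groups.

Three plain questions come to mind. What does it cost to reach the saddle point of this exchange? What energy separates the two sides of the equation? How far do those figures shift from one level of theory to another?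

The saddle point and the minima on both sides were optimised at B3LYP-D3(BJ)/def2-SVP in gas phase. At the saddle point, the reacting atoms C7, O6, H5, N5, C3 and C1 form a ring of six atoms. The other two levels, M06-2X/def2-TZVP and ωB97M-V/def2-TZVP, are single points on those geometries.

Unless something else is named, an energy here is an electronic energy at B3LYP-D3(BJ)/def2-SVP in the gas phase, and a barrier is counted from the separated molecules. For this exchange, the calculation finds a barrier in electronic energy above the separated molecules at B3LYP-D3(BJ)/def2-SVP in the gas phase that comes to 67.6 kcal/mol. Setting the two products against the two starting molecules, it has a reaction energy of 18.6 kcal/mol in electronic energy between the separate, relaxed molecules of the two sides at B3LYP-D3(BJ)/def2-SVP in the gas phase.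

What does the second level make of the same saddle point? Its answer is a barrier in electronic energy above the separated molecules at M06-2X/def2-TZVP//B3LYP-D3(BJ)/def2-SVP in the gas phase that comes to 78.2 kcal/mol. Going from B3LYP-D3(BJ)/def2-SVP to M06-2X/def2-TZVP//B3LYP-D3(BJ)/def2-SVP, in electronic energy in the gas phase, raises the barrier, counted from the separated molecules, by 10.6 kcal/mol. For the two sides of the equation, the computed figure is a reaction energy of 16.5 kcal/mol in electronic energy between the separate, relaxed molecules of the two sides at M06-2X/def2-TZVP//B3LYP-D3(BJ)/def2-SVP in the gas phase.

Which figures does the third level give for these same structures? For the saddle point, the calculation has a barrier in electronic energy above the separated molecules at ωB97M-V/def2-TZVP//B3LYP-D3(BJ)/def2-SVP in the gas phase that comes to 79.3 kcal/mol. Going from B3LYP-D3(BJ)/def2-SVP to ωB97M-V/def2-TZVP//B3LYP-D3(BJ)/def2-SVP, in electronic energy in the gas phase, raises the barrier, counted from the separated molecules, by 11.7 kcal/mol. The two sides of the equation come out with a reaction energy of 17.6 kcal/mol in electronic energy between the separate, relaxed molecules of the two sides at ωB97M-V/def2-TZVP//B3LYP-D3(BJ)/def2-SVP in the gas phase.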